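Start from the frontier orbitals of the two molecules, and name them for that: partner A is `[N-:3]=[N+:5]=[N:8]c1c(F)c(F)c(F)c(F)c1F`, which bears N3, N5 and N8, and partner B is `CCS(=O)(=O)[C:4]#[N:1]`, which bears N1 and C4. Here the level is B3LYP-D3(BJ)/def2-SVP in the gas phase, energies are told in electronic energy and a barrier is measured from the separated molecules, save where something else is named. Partner A has the HOMO of partner A at -7.0 eV and the LUMO of partner A at -1.8 eV. Partner B has the HOMO of partner B at -9.1 eV and the LUMO of partner B at -1.2 eV. Which filled orbital and which empty one lie closer? The gap from the HOMO of partner A to the LUMO of partner B, 5.7 eV, is smaller than the gap from the HOMO of partner B to the LUMO of partner A, 7.3 eV.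

Now the step as drawn: `Fc1c(F)c(F)c([N:8]=[N+:5]=[N-:3])c(F)c1F.CCS(=O)(=O)[C:4]#[N:1]>>CCS(=O)(=O)[c:4]1[n:8](-c2c(F)c(F)c(F)c(F)c2F)[n:5][n:3][n:1]1`. As drawn, from left to right, this step is a 1,3-dipolar cycloaddition of an organic azide to a cyano group. N8 bears the pentafluorophenyl ring, N5 stands in the middle of the azide chain and N3 ends it. C4 bears the ethylsulfonyl group and is triple-bonded to N1. Two bonds form, N8-C4 and N3-N1, and the drawing marks none as broken. The product is a five-membered ring. By bond order is meant the Wiberg bond order in the IAO basis, by charge the IAO charge. Open questions: do the bonds change in one go or in stages, how long are the forming bonds at the saddle point, how far has each come, what happens to N5-N3 and C4-N1 beside them, and which partner gives electrons?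

Along the path the bonds change in one stage. The saddle point shows N8-C4 at 1.86 Å and N3-N1 at 2.27 Å at the transition state, with a single imaginary frequency of 404i cm-1. In the ring the same two bonds show N8-C4 measuring 1.35 Å at the product end of the path and N3-N1 measuring 1.36 Å. Bond by bond, N8-C4 stands at 35% of its change in bond order at the transition state, and N3-N1 stands at 21% of its change in bond order. On average the two forming bonds stand at 28% of their change in bond order, and the saddle point is early. The neighbouring bonds show a bond order of 2.24 for N5-N3 at the transition state and a bond order of 2.48 for C4-N1. As for the electrons, partner A has given up 0.18 e of charge at the transition state, and partner B has taken up 0.18 e of charge at the transition state.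

What does it cost to bend both partners into shape, and how high is the climb? The 20.8 kcal/mol of electronic energy to distort partner A, the 7.3 kcal/mol of electronic energy to distort partner B and the electronic interaction energy of -19.5 kcal/mol between them add up to the barrier of 8.6 kcal/mol in electronic energy above the separated molecules at B3LYP-D3(BJ)/def2-SVP in the gas phase. The step closes with a reaction energy that comes to -35.9 kcal/mol between the separate, relaxed molecules of the two sides, in electronic energy at B3LYP-D3(BJ)/def2-SVP in the gas phase. On the same geometries the more reliable ωB97M-V/def2-TZVP gives this step a barrier of 15.8 kcal/mol.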